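`CC[C@@:8]1(C2CC2)[CH2:9][C:3](=O)[O:2]1`

A: Read the structures as drawn. C8 bears an ethyl group and a small carbocycle, C9 is a bare methylene, C3 is the carbonyl carbon, and O2 links C3 back to C8. The ring that holds them has four atoms.

B: What must change?

A: C8-O2 and C9-C3 break, carbon dioxide leaves, and C9-C8 and C3-O2 each rise to a double bond.

B: And what differs between the two reactions?

A: One group, on C8: a cyclopropyl ring in `CC[C@@:8]1(C2CC2)[CH2:9][C:3](=O)[O:2]1` and a cyclobutyl ring in `CC[C@:8]1(C2CCC2)[CH2:9][C:3](=O)[O:2]1`. That group stands directly on a reacting atom, the carbon that parts from O2.

B: What would one expect from the structures alone?

A: The forecaster reasoned that the carbon-oxygen bond would stretch ahead of the carbon-carbon bond. It reasoned that C8 would then carry a partial positive charge. It expected whatever stabilizes that charge to lower the barrier. The forecaster pictured the bent bonds of the cyclopropyl ring donating into the emptying orbital. The cyclobutyl ring was thought to donate only weakly. The forecaster concluded that the cyclopropyl member would have the lower barrier, and it guessed a size for the gap as well.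

B: The barriers, then.

A: Energies are given in electronic energy at ωB97M-V/def2-TZVP//B3LYP-D3(BJ)/def2-SVP in the gas phase, unless something else is named, and a barrier is counted from the reactant at its lowest located minimum. The blind forecast that the cyclopropyl member would have the lower barrier holds: the barrier in electronic energy above the reactant at its lowest located minimum at ωB97M-V/def2-TZVP//B3LYP-D3(BJ)/def2-SVP in the gas phase for the cyclopropyl member, 35.6 kcal/mol, is lower than that for the cyclobutyl member, 36.8 kcal/mol. On the margin, the blind forecast of 3.0 kcal/mol for the gap by which the cyclopropyl member would lie below the other, both barriers taken in electronic energy above the reactant at its lowest located minimum at ωB97M-V/def2-TZVP//B3LYP-D3(BJ)/def2-SVP in the gas phase, came out 1.8 kcal/mol too large, which counts as a hit.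

B: And from one member to the other?

A: Going from the cyclopropyl ring to the cyclobutyl ring, the barrier in electronic energy above the reactant at its lowest located minimum at ωB97M-V/def2-TZVP//B3LYP-D3(BJ)/def2-SVP in the gas phase of the cyclobutyl member lies 1.2 kcal/mol above that of the cyclopropyl member.

B: Now the transition states. Start with C8-O2, the bond on the carbon that carries the changed group, and set C9-C3 beside it.

A: Charges are IAO charges and bond orders are Wiberg bond orders in the IAO basis, at B3LYP-D3(BJ)/def2-SVP. At the transition state of the cyclopropyl member, C8-O2 is further along than C9-C3. Turning to the four-membered carbocycle, at the transition state of the cyclobutyl member, C9-C3 is less advanced than C8-O2.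

B: How do the two members compare in bond progress and in the charges on the four ring atoms?

A: The two members are about the same in the share of its change in bond order that C9-C3 has made, the share of its change in bond order that C8-O2 has made, the charge on C9, the charge on C8, the charge on O2 and the charge on C3, all at the transition state.

B: Where on the path does each saddle point sit?

A: The transition state is central in both members.

B: And where does the step end?

A: The reaction energy in electronic energy between the separate, relaxed molecules of the two sides at ωB97M-V/def2-TZVP//B3LYP-D3(BJ)/def2-SVP in the gas phase for the cyclopropyl member, -3.9 kcal/mol, and that for the cyclobutyl member, -3.6 kcal/mol, are about the same.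

B: Last, the barriers at the level of the geometries.

A: The barrier in electronic energy above the reactant at its lowest located minimum at B3LYP-D3(BJ)/def2-SVP in the gas phase for the cyclopropyl member, 31.4 kcal/mol, and that for the cyclobutyl member, 31.9 kcal/mol, are about the same.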